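`Brc1ccc([C@@H:8]([CH:2]=[CH2:3])[O:7][C:5]#[N:1])cc1`

Six atoms make up the ring in which everything happens: N1, C5, O7, C8, C2 and C3. In the reactant `Brc1ccc([C@@H:8]([CH:2]=[CH2:3])[O:7][C:5]#[N:1])cc1` five bonds link them into an open chain. N1 is triply bonded to C5, C5 is singly bonded to O7, O7 hangs on C8, and C8 carries the vinyl group made of C2 and C3. C8 also bears the bromophenyl ring, which takes no part in the bond changes as drawn.

The product is `Brc1ccc(/[CH:8]=[CH:2]/[CH2:3][N:1]=[C:5]=[O:7])cc1`. Reading one structure against the other gives the list of changes. N1-C3 forms, and this closes the chain into the ring of six atoms at the transition state. O7-C8 breaks. C5-O7 rises to a double bond, C8-C2 rises to a double bond, N1-C5 drops to a double bond, and C2-C3 drops to a single bond. The cyanate group, bound through oxygen at one end of the allyl unit, turns up as an isocyanate group bound through nitrogen at the other end.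

Three questions are open. Where do the two ends of the chain stand at the start of the stretch in which the bonds change? Where on that stretch does the transition state lie, and how high is it? Do O7-C8 and N1-C3 change in one motion, or one after the other?

Two conventions are needed to follow the path. On the bonds, bond orders are Wiberg bond orders in the IAO basis. On the energies, what follows is electronic energy at B3LYP-D3(BJ)/def2-SVP in the gas phase wherever nothing else is named, with each barrier counted from the minimum at the reactant end of the path.

The place to look at the reactant end is the gap between N1 and C3, set beside the carbon-oxygen bond that holds the cyanate group on C8. The calculation finds that at 2% of the stretch of the path in which the bonds change the electronic energy at B3LYP-D3(BJ)/def2-SVP in the gas phase is 4.4 kcal/mol above the minimum at the reactant end of the path, with N1-C3 at 3.01 Å (bond order 0.01), O7-C8 at 1.55 Å (0.75).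

Next come the same two distances at the top of the profile, which is where the question of position is settled. There, at 29% of that stretch the energy is 9.1 kcal/mol, with N1-C3 at 2.69 Å (bond order 0.10), O7-C8 at 1.99 Å (0.36).

How high is that top? The path itself has a 9.1 kcal/mol barrier in electronic energy above the minimum at the reactant end of the path at B3LYP-D3(BJ)/def2-SVP in the gas phase. A single-point energy on the same geometries yields a 14.7 kcal/mol barrier in electronic energy above the minimum at the reactant end of the path at ωB97M-V/def2-TZVP//B3LYP-D3(BJ)/def2-SVP in the gas phase.

What remains is the question of sequence across the ring. Followed from one end to the other, along the path O7-C8 changes before N1-C3.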